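As drawn in `C[C-:9]([N+:1](c1ccncc1)=[CH2:5])/[CH:10]=[C:7](/C)[CH3:6]>>C/[C:9]([N:1](c1ccncc1)[CH3:5])=[CH:10]/[C:7](C)=[CH2:6]`, C5 is a methylene carbon doubly bonded to N1, and N1 carries the formal positive charge and a pyridine ring. C9, also bonded to N1, carries the formal negative charge, a methyl group and the vinyl carbon C10. C10 is doubly bonded to C7, and C7 holds two methyl groups; C6, the carbon bearing H6, is one of them. The step drawn here, read from left to right, is a [1,6] shift of hydrogen from a methyl group, cis to the dipole on the far carbon of the vinyl group, to the methylene end of a vinyl azomethine ylide, giving an N-methyl-1-aminodiene. In the drawn product `[CH2:6]=[C:7](C)/[CH:10]=[C:9](/C)[N:1]([CH3:5])c1ccncc1`, the former H6 stands on C5, which is now a methyl group on N1, and both formal charges are gone.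

H6-C5 forms and H6-C6 breaks. In the same step C6-C7 rises to a double bond, C7-C10 drops to a single bond, C10-C9 rises to a double bond and N1-C5 drops to a single bond. Several things stay open from the drawing alone. How far does H6 stand from each carbon at the saddle point? How far has each of its two bonds come there, and how far the bonds of the chain? Does H6 carry a different charge in transit? How high is the climb, and where does the step end?

H6 sets out from C6, and the calculation has H6-C6 at 1.12 Å at the reactant end of the path; it arrives on C5 with H6-C5 at 1.10 Å at the product end of the path. The optimised saddle point has lengths of 1.59 Å for H6-C5 and 1.24 Å for H6-C6 at the transition state. Bond orders are Wiberg bond orders in the IAO basis and charges are IAO charges, at B3LYP-D3(BJ)/def2-SVP. For the two bonds to H6, H6-C5 has made 26% of its change in bond order at the transition state, and H6-C6 has made 28% of its change in bond order. At the transition state, H6-C6 and H6-C5 are about equally far along. The underlying values are a bond order of 0.30 for H6-C5 at the transition state and a bond order of 0.64 for H6-C6. Along the chain, the same structure has a bond order of 1.23 for C6-C7 and a bond order of 1.48 for C7-C10, and next to them stand a bond order of 1.36 for C10-C9 and a bond order of 1.21 for N1-C5.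

Turning to the charge in transit, H6 has a charge of 0.13 e on H6 at the reactant end of the path and a charge of 0.14 e on H6 at the transition state. The receiving carbon has a charge of -0.35 e on C5 at the reactant end of the path and a charge of -0.32 e on C5 at the transition state. The carbon that H6 leaves has a charge of -0.39 e on C6 at the reactant end of the path and a charge of -0.38 e on C6 at the transition state. As for the place of this structure on the path, the saddle point is early, and the path has a single stage.

The energies now come in under one convention. The setting, unless another is named: free energy (harmonic, 1 M), ωB97M-V/def2-TZVP//B3LYP-D3(BJ)/def2-SVP, the gas phase, with a barrier measured from the reactant at its lowest located minimum. For the climb itself, one set of structures, the saddle point and the minima on both sides as optimised at B3LYP-D3(BJ)/def2-SVP, gives a barrier in free energy (harmonic, 1 M) above the reactant at its lowest located minimum in the gas phase of 4.2 kcal/mol at B3LYP-D3(BJ)/def2-SVP, 6.6 kcal/mol at B3LYP-D3(BJ)/def2-TZVP, 7.8 kcal/mol at M06-2X/def2-TZVP, 5.0 kcal/mol at PBE0-D3(BJ)/def2-TZVP and 7.1 kcal/mol at ωB97M-V/def2-TZVP. Does the surrounding medium enter? The barrier, counted from the reactant at its lowest located minimum, moves by 0.2 kcal/mol on the way from the gas phase into the SMD (solvation model based on density) continuum model of acetonitrile, at B3LYP-D3(BJ)/def2-SVP, in electronic energy: the two values count as about the same, and the barrier, counted from the reactant at its lowest located minimum, moves by 0.2 kcal/mol on the way from the gas phase into the SMD (solvation model based on density) continuum model of toluene, at B3LYP-D3(BJ)/def2-SVP, in electronic energy: the two values count as about the same. In the calculation the step closes with a reaction energy of -32.7 kcal/mol at ωB97M-V/def2-TZVP//B3LYP-D3(BJ)/def2-SVP in the gas phase, in free energy (harmonic, 1 M), between the reactant and the product, each at its lowest located minimum.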